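What sits on the reacting atoms? In `CC(=O)[C@@H:2]([CH2:9]c1ccccc1)[O:4][CH:7]=[O:1]`, C2 bears an acetyl group and the oxygen O4, and its neighbour C9 bears a phenyl group and the hydrogen H9. O4 leads on to the formate carbon C7, which is doubly bonded to O1. The step as drawn is `CC(=O)[C@@H:2]([CH2:9]c1ccccc1)[O:4][CH:7]=[O:1]>>CC(=O)/[CH:2]=[CH:9]\c1ccccc1.[O:4]=[CH:7][OH:1]`. The step drawn here, read from left to right, is an ester pyrolysis (syn elimination of an acid from a carboxylic or carbonic ester).

Which bonds have to change? H9-O1 forms, H9-C9 breaks and C2-O4 breaks. C9-C2 rises to a double bond, O4-C7 rises to a double bond, and C7-O1 drops to a single bond. The reacting atoms form a ring of six atoms at the transition state, where the acetyl carbonyl group is s-cis to the forming C9-C2 double bond.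

How high should the climb be? The forecaster reasoned that the phenyl group on C9 would ease the loss of H9 and bring the forming double bond into conjugation with the ring. It expected the acetyl group to work against the partial positive character developing on C2. It also expected some cost from the acetyl and phenyl groups coming to lie on the same side. The forecaster judged that the barrier should sit somewhat below that of a plain alkyl formate. For the whole step, the forecaster reasoned that making two molecules from one should cost energy, and that the product with both groups on one side would add a little.

Which energy is meant, and counted from where? Unless something else is named, an energy here is an electronic energy at ωB97M-V/def2-TZVP on geometries from B3LYP-D3(BJ)/def2-SVP in the gas phase, and a barrier is counted from the reactant at its lowest located minimum. The calculation arrives at a barrier of 57.5 kcal/mol in electronic energy above the reactant at its lowest located minimum at ωB97M-V/def2-TZVP//B3LYP-D3(BJ)/def2-SVP in the gas phase. The blind forecast of 40.0 kcal/mol for the barrier in electronic energy above the reactant at its lowest located minimum at ωB97M-V/def2-TZVP//B3LYP-D3(BJ)/def2-SVP in the gas phase came out 17.5 kcal/mol too low.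

What happens when the starting point moves? The minimum at the reactant end of the path is a starting point of its own, and from it the climb comes to a barrier of 53.5 kcal/mol in electronic energy above the minimum at the reactant end of the path at ωB97M-V/def2-TZVP//B3LYP-D3(BJ)/def2-SVP in the gas phase.

How much hangs on the method? With the geometries kept, the calculation also returns a barrier of 51.1 kcal/mol in electronic energy above the reactant at its lowest located minimum at B3LYP-D3(BJ)/def2-SVP in the gas phase. Beside it stand a barrier of 60.4 kcal/mol in electronic energy above the reactant at its lowest located minimum at M06-2X/def2-TZVP//B3LYP-D3(BJ)/def2-SVP in the gas phase and a barrier of 54.2 kcal/mol in electronic energy above the reactant at its lowest located minimum at PBE0-D3(BJ)/def2-TZVP//B3LYP-D3(BJ)/def2-SVP in the gas phase. Set against B3LYP-D3(BJ)/def2-SVP, M06-2X/def2-TZVP//B3LYP-D3(BJ)/def2-SVP raises the barrier, counted from the reactant at its lowest located minimum, by 9.3 kcal/mol, both in electronic energy in the gas phase. Set against B3LYP-D3(BJ)/def2-SVP, PBE0-D3(BJ)/def2-TZVP//B3LYP-D3(BJ)/def2-SVP raises the barrier, counted from the reactant at its lowest located minimum, by 3.1 kcal/mol, both in electronic energy in the gas phase.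

Where does the step lead? The step shows a reaction energy of 8.8 kcal/mol in electronic energy between the minima at the two ends of the path at ωB97M-V/def2-TZVP//B3LYP-D3(BJ)/def2-SVP in the gas phase. The calculation adds a reaction energy of 4.0 kcal/mol in electronic energy between the minima at the two ends of the path at B3LYP-D3(BJ)/def2-SVP in the gas phase. It also reaches a reaction energy of 19.3 kcal/mol in electronic energy between the separate, relaxed molecules of the two sides at ωB97M-V/def2-TZVP//B3LYP-D3(BJ)/def2-SVP in the gas phase. The blind forecast of 12.0 kcal/mol for the reaction energy in electronic energy between the separate, relaxed molecules of the two sides at ωB97M-V/def2-TZVP//B3LYP-D3(BJ)/def2-SVP in the gas phase came out 7.3 kcal/mol too low.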